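Start with what sits on the reacting atoms in `CN(C)C(=O)[C@@:9]1(C(F)(F)F)[CH2:2][C:5](=O)[O:7]1>>CN(C)C(=O)[C:9](C(F)(F)F)=[CH2:2].O=[C:5]=[O:7]`. C9 carries two groups outside the ring, a trifluoromethyl group and a dimethylamide group joined through its carbonyl carbon, and it is the one stereocentre drawn. C2 is a methylene carbon with two hydrogens. C5 carries a carbonyl oxygen. The step drawn here, read from left to right, is a loss of carbon dioxide from a beta-lactone ([2+2] cycloreversion to an alkene). The starting material `CN(C)C(=O)[C@@:9]1(C(F)(F)F)[CH2:2][C:5](=O)[O:7]1` has a four-membered ring of C9, C2, C5 and O7, with C5 as the carbonyl carbon of the lactone and O7 as its ring oxygen. Two ring bonds break: C2-C5 and C9-O7. C2-C9 rises to a double bond in `[CH2:2]=[C:9](C(=O)N(C)C)C(F)(F)F`, an alkene whose C9 end holds both groups and whose C2 end is a methylene. O7-C5 rises to a double bond in `O=[C:5]=[O:7]`, carbon dioxide, whose other oxygen is the carbonyl oxygen from C5. C9 has three neighbours in the alkene, and its stereocentre is gone. Every barrier here is an electronic energy at B3LYP-D3(BJ)/def2-SVP; no structure was relaxed in a solvent model: each such model acts on the gas-phase geometries as they are; barriers are heights above the reactant at its lowest located minimum. For this step a barrier of 43.1 kcal/mol in the gas phase stands beside one of 41.5 kcal/mol in a conductor-like polarizable continuum model of acetonitrile, a shift of -1.6 kcal/mol with the change of medium. Taking the 172 counted steps of the class together, the shift of the barrier has -4.1 kcal/mol as its median and -6.8 kcal/mol to -0.6 kcal/mol as the span of eight in ten; this step belongs to those counted and lies within that span. Turning to a further step of this class, the class's rule gives that step's barrier in the conductor-like model of acetonitrile as the one in the gas phase less 4.1 kcal/mol, plus or minus 3.5 kcal/mol (so far does the span reach from its median); the margin speaks of the shift alone and leaves open whether the continuum model is right; with 3.5 kcal/mol of margin on 4.1 kcal/mol, eight cases of ten share the sign of the shift, while its size runs from -6.8 kcal/mol to -0.6 kcal/mol. Carried out on this step, the rule gives 43.1 kcal/mol less 4.1 kcal/mol, that is 39.0 kcal/mol, while the conductor-like model of acetonitrile gives 41.5 kcal/mol, a distance of 2.5 kcal/mol, inside the margin; had nothing been taken off, only 1.6 kcal/mol would lie between the two: this step is served better without the rule. B3LYP-D3(BJ)/def2-SVP puts this step's gas-phase barrier too low: on the same geometries ωB97M-V/def2-TZVP gives 51.0 kcal/mol.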